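In `F[C:8][Cl:3].COc1ccccc1[SiH3:6]>>COc1ccccc1[SiH2:6][C@H:8](F)[Cl:3]`, the bonds C8-Si6 and C8-H6 form and Si6-H6 breaks. As drawn, from left to right, this step is an insertion of a singlet carbene into the Si-H bond of a hydrosilane. Partner A is `F[C:8][Cl:3]`, which bears Cl3 and C8, and partner B is `COc1ccccc1[SiH3:6]`, which bears Si6 and H6. C8 carries only a fluorine atom and Cl3, and both new bonds end on this carbon. Si6 carries H6, two further hydrogens and a benzene ring, and the ring carbon next to the silicon-bearing one holds a methoxy group. H6 passes from silicon to carbon, and in the product C8 is bonded to Si6, the former H6, fluorine and Cl3. Around Si6 the exchange is of H6 for C8, and the ring and the two further hydrogens stay in place. The methoxy group and the benzene ring stand unchanged on both sides. Three atoms stand at the centre of the change: C8, Si6 and H6.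

Which partner supplies electrons to the other as the two molecules meet? The frontier orbitals of the two partners offer two pairings. Partner B has the HOMO of partner B at -6.3 eV at B3LYP-D3(BJ)/def2-SVP, and partner A has the LUMO of partner A at -3.0 eV at B3LYP-D3(BJ)/def2-SVP. The gap from the HOMO of partner A to the LUMO of partner B at B3LYP-D3(BJ)/def2-SVP, 7.0 eV, is larger than the gap from the HOMO of partner B to the LUMO of partner A at B3LYP-D3(BJ)/def2-SVP, 3.3 eV. The same question can be put to the atoms. Charges are IAO charges and bond orders are Wiberg bond orders in the IAO basis, at B3LYP-D3(BJ)/def2-SVP. Partner B has given up 0.15 e of charge at the transition state, and partner A has taken up 0.15 e of charge at the transition state. Si6 carries a charge of 0.63 e on Si6 at the reactant end of the path, then a charge of 0.74 e on Si6 at the transition state. H6 shows a charge of -0.13 e on H6 at the reactant end of the path and a charge of -0.05 e on H6 at the transition state.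

How long are the reacting bonds at the saddle point? Partner B enters with an Si6-H6 distance of 1.49 Å at the reactant end of the path. The optimised structure of the saddle point has 2.19 Å for C8-Si6 and 1.76 Å for C8-H6 and 1.56 Å for Si6-H6 at the transition state. The product has a C8-Si6 distance of 1.92 Å at the product end of the path and a C8-H6 distance of 1.10 Å. What do the bond orders say of the two new bonds at the saddle point? The bond order of C8-Si6 at the transition state, 0.42, is larger than that of C8-H6, 0.33. And the bond being lost? The saddle point has Si6-H6 with a bond order of 0.60 at the transition state. How far has each bond come along its change? C8-Si6 stands at 49% of its change in bond order, C8-H6 stands at 34% of its change in bond order, and Si6-H6 stands at 35% of its change in bond order. Si6-H6 and C8-H6 are about equally far along at the transition state. Where between the two ends of the path does the structure lie? On average the three forming and breaking bonds stand at 39% of their change in bond order at the transition state, and the saddle point is early. In how many stages does the path run? The path has a single stage.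

How high is the climb to this saddle point? Unless something else is named, barriers are counted from the separated molecules and given in electronic energy, in the gas phase, at ωB97M-V/def2-TZVP//B3LYP-D3(BJ)/def2-SVP. In the calculation, the step has a barrier of 6.2 kcal/mol at ωB97M-V/def2-TZVP//B3LYP-D3(BJ)/def2-SVP in the gas phase, in electronic energy, above the separated molecules. Where does the step end? Its end point comes with a reaction energy of -70.3 kcal/mol at ωB97M-V/def2-TZVP//B3LYP-D3(BJ)/def2-SVP in the gas phase, in electronic energy, between the separate, relaxed molecules of the two sides.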